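Three methyl groups and a cyanomethyl group sit on the reacting atoms in `C/[N:4]=[N+:9](\C)[N-:7]C.N#CC[CH:8]=[CH2:5]>>C[N:4]1[N:9](C)[N:7](C)[C@@H:8](CC#N)[CH2:5]1`. As drawn, from left to right, this step is a 1,3-dipolar cycloaddition of an azimine to an alkene. In the azimine, N4 carries a methyl group and is joined to N9 by a double bond; N9 carries a methyl group and the formal positive charge; N7, bonded to N9, carries a methyl group and the formal negative charge. In the alkene, C5 is the unsubstituted methylene end of the double bond, and C8 carries one hydrogen and the cyanomethyl group, a methylene linked to a cyano group. As drawn, N4-C5 forms at the methylene end and N7-C8 forms at the substituted carbon. N4-N9 drops to a single bond, and C5-C8 drops to a single bond. What is new in the product is a saturated ring of five atoms, three nitrogens and two carbons, with no formal charge on any nitrogen and with C8 a stereocentre bearing the cyanomethyl group. At the saddle point the reacting atoms form a ring of five atoms, and the transition state is endo, with the cyanomethyl group as reference. B3LYP-D3(BJ)/def2-SVP, gas phase, for energies, geometries and harmonic frequencies alike; in this class two molecules meet at the saddle point, and both barriers count from the separated molecules. To the electronic barrier is added the change in zero-point energy, the energy that a molecule's vibrations keep even at absolute zero. With zero-point energy the barrier of this step reads 13.8 kcal/mol, in electronic energy 12.1 kcal/mol: they differ by the correction, +1.7 kcal/mol. Over 198 counted steps of the class: a median correction of +1.6 kcal/mol, +1.2 kcal/mol to +2.0 kcal/mol for four in five; this step's correction lies inside that range. An estimate for a further step of the class: its electronic barrier and 1.6 kcal/mol on top, give or take 0.4 kcal/mol; at least four counted steps in five bear that out. Checked on this step itself: 13.7 kcal/mol from the rule, 13.8 kcal/mol from the calculation, a distance of 0.1 kcal/mol, inside the margin.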